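Let us start with what is on the board. We have `CCC`, labelled `[CH3:2][CH2:6][CH3:3]`, and beside it `NN=O`, labelled `[O:5]=[N:8][NH2:1]`. C3 is a methyl carbon joined to the methylene C6, and C6 is joined to C2, which carries H2. No heteroatom sits anywhere on that chain. In the other molecule N8 is double bonded to O5 and carries the amino nitrogen N1. The products are `[CH2:2]=[CH2:6]` and `[CH3:3][N@@H+:8]([NH2:1])[O-:5]`. Reading across, C6-C3 breaks and C2-H2 breaks, while C3-N8 forms and H2-N8 forms. Both new bonds end on the same nitrogen, so the reacting atoms N8, H2, C2, C6 and C3 close a ring of five. As drawn, N8 ends with a positive formal charge and O5 with a negative one.

What would one expect from the drawing alone? The forecaster reasoned that nothing in the chain weakens the bond to the methyl carbon. It thought that the lone pair on N8 is a poor nucleophile, and that the charge-separated product gets no help from a medium. On these points the forecaster expected a barrier beyond that of ordinary pericyclic steps. For the sequence, the forecaster pictured N8 engaging C3 as in a displacement, which should load negative character onto the departing two-carbon piece. Only then, it reasoned, would H2 be acidic enough to move to N8, but this premise is mistaken, since negative charge on that piece would make H2 less acidic and more hydride-like. The forecaster concluded that the carbon-nitrogen bond would change ahead of the carbon-hydrogen bond. It inferred that the saddle point should come late, and that the hydrogen shift would be a separate second event on the same path.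

Now we walk the path. Two conventions come in here: what follows is electronic energy at B3LYP-D3(BJ)/def2-SVP in the gas phase wherever nothing else is named, with each barrier counted from the complex of the two partners, and the bond orders are of Wiberg's kind, in the IAO basis.

We look at the reactant end of the stretch and ask where the four changing bonds stand and what has been paid by then. The calculation gives that at 2% of the stretch of the path in which the bonds change the electronic energy at B3LYP-D3(BJ)/def2-SVP in the gas phase is 50.8 kcal/mol above the complex of the two partners, with H2-N8 at 1.79 Å (bond order 0.05), C3-N8 at 2.41 Å (0.03), C2-H2 at 1.08 Å (0.90), C6-C3 at 1.89 Å (0.97).

Next we go to the top and watch the hydrogen between C2 and N8, and the methyl carbon between C6 and N8. The calculation gives that at 39% of that stretch the energy is 99.1 kcal/mol, with H2-N8 at 1.16 Å (bond order 0.59), C3-N8 at 2.27 Å (0.31), C2-H2 at 1.51 Å (0.27), C6-C3 at 2.30 Å (0.42).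

Where is this point on the way from reactants to products? On the position: the blind forecast that the transition state would be late does not hold: judged by how far the bond changes have come, the transition state is central.

Which of the two bonds that the forecaster singled out moves ahead of the other? On the sequence: the forecast that C3-N8 would change before C2-H2 along the path does not hold: along the path C3-N8 lags behind C2-H2. For the methyl carbon itself, the calculation finds that along the path C3-N8 lags behind C6-C3.

Is there a separate event beyond the top? On the shape of the path: the blind forecast that the path would run in two stages does not hold: the path has a single stage.

What remains is the height. For the climb the calculation gives a barrier of 99.1 kcal/mol in electronic energy above the complex of the two partners at B3LYP-D3(BJ)/def2-SVP in the gas phase. On the same geometries it gives a barrier of 108.6 kcal/mol in electronic energy above the complex of the two partners at ωB97M-V/def2-TZVP//B3LYP-D3(BJ)/def2-SVP in the gas phase. On the height: the blind forecast of 85.0 kcal/mol for the barrier in electronic energy above the complex of the two partners at B3LYP-D3(BJ)/def2-SVP in the gas phase came out 14.1 kcal/mol too low.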